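What the forecaster could see was a drawing: the structures on both sides, the bonds that change, the level and the medium. What it could not see was any number from the calculation. The drawing is `[CH2:8]=[CH:4][CH:7]=[CH2:2].CC[C:9]#[C:1]C(=O)C(F)(F)F>>CC[C:9]1=[C:1](C(=O)C(F)(F)F)[CH2:2][CH:7]=[CH:4][CH2:8]1`.

The step drawn here, read from left to right, is a Diels-Alder reaction with an alkyne as the dienophile.

Turning an acyl group about its bond to the alkyne carbon can give more than one saddle point, and only one of them is given here, so its barrier is not shown to be the lowest; a check of eight reactions of amide, aldehyde, trifluoromethyl ketone and diester alkynes (b3lyp-d3bj with def2-svp, up to five starts each) found two to four, the two lowest about the same in height on six, close on two.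

Which atoms belong to which molecule? Partner A is `[CH2:8]=[CH:4][CH:7]=[CH2:2]`, which bears C2, C4, C7 and C8, and partner B is `CC[C:9]#[C:1]C(=O)C(F)(F)F`, which bears C1 and C9. C8 and C2 are the two methylene ends of partner A, and C9 and C1 are the two carbons of the triple bond in partner B. C9 bears the ethyl group and C1 bears the trifluoromethyl ketone group.

Which bonds are involved? Two bonds form, C8-C9 and C2-C1, and they close a six-membered ring. C9-C1 drops to a double bond and C4-C7 rises to a double bond. C8-C4 and C7-C2 drop to single bonds.

How high should the barrier be? The forecaster reasoned that an alkyne should react somewhat less readily than an alkene. It expected the ketone group on C1 to make up for that and guessed a single value for the barrier.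

What should the two forming bonds look like at the transition state? The forecaster reasoned that C2-C1 should trail C8-C9 slightly. It expected both bonds to be long, with C2-C1 the longer of the two.

Where should the transition state lie on the path? The forecaster reasoned that the step should be strongly exothermic because two sigma bonds form at the cost of pi bonds. It concluded that the transition state should be early.

Now the height of the barrier. Energies are given in electronic energy at ωB97M-V/def2-TZVP//B3LYP-D3(BJ)/def2-SVP in the gas phase and a barrier is counted from the separated molecules, unless something else is named. In the calculation, level after level on the same structures (the saddle point and the minima on both sides, from B3LYP-D3(BJ)/def2-SVP), the barrier in electronic energy above the separated molecules in the gas phase reads 11.0 kcal/mol at B3LYP-D3(BJ)/def2-SVP, 14.3 kcal/mol at B3LYP-D3(BJ)/def2-TZVP, 15.5 kcal/mol at M06-2X/6-311+G(d,p), 18.7 kcal/mol at ωB97X-D/def2-TZVP and 17.9 kcal/mol at ωB97M-V/def2-TZVP. The blind forecast of 18.0 kcal/mol for the barrier in electronic energy above the separated molecules at ωB97M-V/def2-TZVP//B3LYP-D3(BJ)/def2-SVP in the gas phase came out 0.1 kcal/mol too high, which counts as a hit.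

What lies at the far end of the step? From the reactants to the product, the calculation arrives at a reaction energy of -62.9 kcal/mol between the separate, relaxed molecules of the two sides, in electronic energy at ωB97M-V/def2-TZVP//B3LYP-D3(BJ)/def2-SVP in the gas phase.

What goes into the barrier? The 15.3 kcal/mol of electronic energy to distort partner A, the 13.8 kcal/mol of electronic energy to distort partner B and the electronic interaction energy of -18.1 kcal/mol between them add up to the barrier of 11.0 kcal/mol in electronic energy above the separated molecules at B3LYP-D3(BJ)/def2-SVP in the gas phase. As for the orbitals of the two partners, The gap from the HOMO of partner B to the LUMO of partner A at B3LYP-D3(BJ)/def2-SVP, 7.0 eV, is larger than the gap from the HOMO of partner A to the LUMO of partner B at B3LYP-D3(BJ)/def2-SVP, 4.1 eV.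

What does the saddle point look like? The calculation locates it with a single imaginary frequency of 363i cm-1. The optimised structure has a C8-C9 distance of 2.08 Å at the transition state, on the way to a C8-C9 distance of 1.51 Å at the product end of the path. The blind forecast of 2.20 Å for C8-C9 at the transition state came out 0.12 Å too long, which counts as a hit. The other new bond shows a C2-C1 distance of 2.58 Å, on the way to a C2-C1 distance of 1.52 Å at the product end of the path. The blind forecast of 2.35 Å for C2-C1 at the transition state came out 0.23 Å too short.

How much charge has crossed between the partners at that point? The charges are IAO charges and the bond orders are of Wiberg's kind, in the IAO basis, at B3LYP-D3(BJ)/def2-SVP. Partner A has given up 0.18 e of charge at the transition state, and partner B has taken up 0.18 e of charge at the transition state.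

How far have the bonds come? The new bonds stand with C8-C9 with a bond order of 0.40 at the transition state and C2-C1 with a bond order of 0.17. Among the bonds already present, the saddle point has C9-C1 with a bond order of 2.34 and C4-C7 with a bond order of 1.32. Of the stretching of the two forming bonds in the imaginary mode, C8-C9 makes up 80%. Along the path the bonds change in one stage, and along the path C8-C9 changes before C2-C1. C8-C9 has made 39% of its change in bond order at the transition state, and C2-C1 has made 17% of its change in bond order. On average the two forming bonds stand at 28% of their change in bond order. The blind forecast that the transition state would be early holds: this is an early transition state.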